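I begin with the drawing. `C[C:7]#[C:3]c1ccccc1Cl` is an internal alkyne. C7 carries a methyl group. C3 carries a benzene ring, and that ring has a chlorine on the carbon beside the point of attachment. Neither alkyne carbon bears a hydrogen. `[N-:1]=[N+:5]=[O:9]` is a chain of three atoms: N1, N5 and O9. N1 carries the formal negative charge and N5 the formal positive charge. O9 is bonded to N5 alone.

The two ends of the chain are different atoms. The two alkyne carbons carry different groups. I count two ways to join them.

Path 2 is `[N-:1]=[N+:5]=[O:9].C[C:7]#[C:3]c1ccccc1Cl>>C[c:7]1[n:1][n:5][o:9][c:3]1-c1ccccc1Cl`. Here O9-C3 forms and N1-C7 forms. The product is `C[c:7]1[n:1][n:5][o:9][c:3]1-c1ccccc1Cl`. In this ring, the carbon with the aryl group sits beside O9 and the carbon with the methyl group sits beside N1.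

Path 1 is `[N-:1]=[N+:5]=[O:9].C[C:7]#[C:3]c1ccccc1Cl>>C[c:7]1[o:9][n:5][n:1][c:3]1-c1ccccc1Cl`. Here O9-C7 forms and N1-C3 forms. The product is `C[c:7]1[o:9][n:5][n:1][c:3]1-c1ccccc1Cl`. In this ring, the carbon with the aryl group sits beside N1 and the carbon with the methyl group sits beside O9.

Two bonds form on each path. Each product holds a five-membered ring built from the same five atoms: O9, N5, N1, C7 and C3. No bond on the chlorinated benzene ring changes on either path. The fork is a matter of pairing. My question is the barrier of each pairing.

Before any number, I set down what a forecaster would say from these structures. The forecaster reasoned that N1 would act as the nucleophilic end of the chain and O9 as the electrophilic end, which is probably mistaken: in nitrous oxide the oxygen is usually the nucleophilic end and the terminal nitrogen the electrophilic one. The forecaster reasoned that the nitrogen-carbon bond would run ahead of the oxygen-carbon bond. It argued that the carbon meeting oxygen would carry the electron deficiency. It thought that the aryl ring on C3 would bear that deficiency better than the methyl group on C7. It thought that on path 1 the nitrogen would be forced in beside the chlorine-bearing ring. The forecaster expected that path 2 would have the lower barrier.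

What follows is electronic energy at ωB97M-V/def2-TZVP on geometries from B3LYP-D3(BJ)/def2-SVP in the gas phase, with each barrier counted from the separated molecules, wherever nothing else is named. The blind forecast that path 2 would have the lower barrier does not hold: the barrier in electronic energy above the separated molecules at ωB97M-V/def2-TZVP//B3LYP-D3(BJ)/def2-SVP in the gas phase on path 2, 30.1 kcal/mol, and that on path 1, 29.9 kcal/mol, are about the same.

Now I walk each path to its saddle point. Bond orders are Wiberg bond orders in the IAO basis and charges are IAO charges, at B3LYP-D3(BJ)/def2-SVP. The reacting atoms form a ring of five atoms at each transition state. I take path 2 first. The optimised structure has 2.24 Å for O9-C3 and 1.97 Å for N1-C7 at the transition state of path 2.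

Path 1 comes next. Its saddle point shows 2.09 Å for O9-C7 and 2.08 Å for N1-C3 at the transition state of path 1. At the transition state of path 1, N1-C3 and O9-C7 are about equally far along.

How far has each path travelled from the separated molecules? The transition state is early in both paths.

I return to the heights of the two saddle points. The barrier in electronic energy above the separated molecules at ωB97M-V/def2-TZVP//B3LYP-D3(BJ)/def2-SVP in the gas phase of path 1 and that of path 2 lie 0.2 kcal/mol apart, which counts as about the same. Path 1 and path 2 lie too close to name a winner.

What sets the two saddle points apart? I try the charges, one atom at a time. I take O9. The charge on O9 at the transition state of path 2, -0.28 e, and that at the transition state of path 1, -0.28 e, are about the same. I take N1. The charge on N1 at the transition state of path 2, -0.17 e, is more negative than that at the transition state of path 1, -0.14 e. Then I turn to the two alkyne carbons. Path 2 has a charge of -0.01 e on C3 at the transition state of path 2 and a charge of 0.00 e on C7. Path 1 has a charge of 0.04 e on C7 at the transition state of path 1 and a charge of -0.06 e on C3.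

Now the two ring products. The reaction energy in electronic energy between the separate, relaxed molecules of the two sides at ωB97M-V/def2-TZVP//B3LYP-D3(BJ)/def2-SVP in the gas phase on path 2, -43.5 kcal/mol, is higher than that on path 1, -45.3 kcal/mol.

I check one further pair of barriers. The barrier in electronic energy above the separated molecules at B3LYP-D3(BJ)/def2-SVP in the gas phase on path 1, 25.6 kcal/mol, is higher than that on path 2, 24.5 kcal/mol.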